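What could the forecaster see, and what could it not? It saw the structures, the bonds that change, the level and the medium, and it had no energy, length or bond order from the calculation. The step as drawn is `COc1ccc([C:8]2=[C:5](C#N)[C@H:2]3O[C@@H:4]2[CH:9]=[CH:6]3)cc1>>COc1ccc([C:8]#[C:5]C#N)cc1.o1[cH:2][cH:6][cH:9][cH:4]1`. The step drawn here, read from left to right, is a retro-Diels-Alder loss of an alkyne from a 7-oxanorbornadiene to a furan.

Take the reactant slowly. C2 and C4 are linked through the ring oxygen and also through C6 and C9, which share a double bond. C2 is bonded to C5, C4 is bonded to C8, and C5 and C8 share a second double bond. C5 carries the cyano group and C8 carries the methoxyphenyl group. For the products to form, C2-C5 and C4-C8 must break. On the right of the arrow, C8 and C5 are joined by a triple bond, and C2, C6, C9 and C4 belong with the oxygen to the furan ring.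

What can be reasoned from that alone? The forecaster reasoned that opening the bicyclic framework and regaining the furan ring should help the step. It thought that losing two single bonds for a net gain of two pi bonds should count against it. It judged that adducts of this kind would fall apart on moderate heating, and it inferred a barrier to match.

The forecaster reasoned that the cyano group would make C8 the electron-poor end of the former alkyne. It argued that in the forward direction the diene terminus should bind first to C8. It concluded that C4-C8 should then be the bond that lingers in the reverse direction. It expected C2-C5 to be the longer of the two at the transition state and C4-C8 the shorter. The forecaster pictured both bonds stretched well past their resting lengths and concluded that the transition state would lie late.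

Three matters now need numbers: the height of the barrier, the two lengths at the saddle point, and how far the bonds have come there. The level is ωB97M-V/def2-TZVP//B3LYP-D3(BJ)/def2-SVP in the gas phase and the energies are given in free energy (low modes after Grimme, 1 M), unless something else is named; a barrier is counted from the reactant at its lowest located minimum.

How high is the climb from the reactant? The calculation gives a 37.1 kcal/mol barrier in free energy (low modes after Grimme, 1 M) above the reactant at its lowest located minimum at ωB97M-V/def2-TZVP//B3LYP-D3(BJ)/def2-SVP in the gas phase. The blind forecast of 30.0 kcal/mol for the barrier in free energy (low modes after Grimme, 1 M) above the reactant at its lowest located minimum at ωB97M-V/def2-TZVP//B3LYP-D3(BJ)/def2-SVP in the gas phase was 7.1 kcal/mol too low.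

Once the two molecules stand apart, what separates the two sides? The computed answer is a reaction energy of 2.5 kcal/mol in free energy (low modes after Grimme, 1 M) between the separate, relaxed molecules of the two sides at ωB97M-V/def2-TZVP//B3LYP-D3(BJ)/def2-SVP in the gas phase.

Next come the distances, and a stretch can only be judged from its starting point. The path starts from C2-C5 measuring 1.56 Å at the reactant end of the path and C4-C8 measuring 1.56 Å. The optimised saddle point has C2-C5 measuring 2.24 Å at the transition state. The forecast of 2.35 Å for C2-C5 was 0.11 Å too long, which counts as a hit. The same structure has C4-C8 measuring 2.08 Å. The forecast of 2.15 Å for C4-C8 was 0.07 Å too long, which counts as a hit.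

A length says where the atoms stand, and it leaves open how much of each bond remains. That question needs bond orders. Bond orders are Wiberg bond orders in the IAO basis and charges are IAO charges, at B3LYP-D3(BJ)/def2-SVP. The breaking bonds carry a bond order of 0.32 for C2-C5 at the transition state and a bond order of 0.43 for C4-C8. Between the two carbons of the coming alkyne stands a bond order of 2.13 for C8-C5. The ring of the coming furan shows a bond order of 1.32 for C2-C6 and a bond order of 1.28 for C9-C4. Its middle bond has a bond order of 1.55 for C6-C9.

How do those values compare with the whole change each bond has to make? C2-C5 stands at 65% of its change in bond order, and C4-C8 stands at 55% of its change in bond order. The two breaking bonds have made 60% of their change in bond order on average. Along the path the bonds change in one stage. The blind forecast that the transition state would be late holds: this is a late transition state.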